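Start with the groups on the reacting atoms in `C[C:3]#[N+:7][C-:5](C)C.CCN(C)[C:1]#[N:9]>>CCN(C)[C:1]1=[N:9][C:5](C)(C)[N:7]=[C:3]1C`. C3 carries a methyl group and is joined to N7 by a triple bond. C5 carries two methyl groups. N7 stands between C3 and C5, with the formal positive charge on N7 and the formal negative charge on C5. On the other molecule, C1 carries a nitrogen with an ethyl and a methyl group, and N9 is the end atom of the cyano group, with nothing else on it. The step drawn here, read from left to right, is a 1,3-dipolar cycloaddition of a nitrile ylide to a cyano group. Partner A is `C[C:3]#[N+:7][C-:5](C)C`, which bears C3, C5 and N7, and partner B is `CCN(C)[C:1]#[N:9]`, which bears C1 and N9.

Which bonds have to change? Two bonds form, C3-C1 and C5-N9. C1-N9 and C3-N7 are each drawn triple on the left and double on the right. Count the atoms of the product's ring and you get five.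

That leaves you with open questions. Do the two new bonds grow in concert, or does one wait for the other? Where between reactant and product does the saddle point lie? Which partner gives up electrons?

Take the path. Along the path the bonds change in one stage, and along the path C3-C1 and C5-N9 change together. The saddle point shows lengths of 2.37 Å for C3-C1 and 2.40 Å for C5-N9 at the transition state. For scale, take C3-C1 measuring 1.51 Å at the product end of the path, with C5-N9 measuring 1.46 Å.

How far has the bonding come? Bond orders are Wiberg bond orders in the IAO basis and charges are IAO charges. You read a bond order of 0.23 for C3-C1 at the transition state and a bond order of 0.15 for C5-N9. The two forming bonds have made 19% of their change in bond order on average, and this is an early transition state.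

And the electrons? Partner A has given up 0.18 e of charge at the transition state, and partner B has taken up 0.18 e of charge at the transition state. What about the cyano end? You find N9 with a charge of -0.35 e at the reactant end of the path and N9 with a charge of -0.42 e at the transition state.

Now the energies. Unless something else is named, an energy here is an electronic energy at B3LYP-D3(BJ)/def2-SVP in the gas phase and a barrier is counted from the separated molecules. What does it cost to bend each partner into shape, and what does their interaction bring? In the calculation, the 8.3 kcal/mol of electronic energy to distort partner A, the 9.6 kcal/mol of electronic energy to distort partner B and the electronic interaction energy of -17.8 kcal/mol between them add up to the barrier of 0.1 kcal/mol in electronic energy above the separated molecules at B3LYP-D3(BJ)/def2-SVP in the gas phase.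

The computed profile has a barrier that comes to 9.3 kcal/mol in electronic energy above the complex of the two partners at B3LYP-D3(BJ)/def2-SVP in the gas phase. Counted from the complex of the two partners the barrier in electronic energy at B3LYP-D3(BJ)/def2-SVP in the gas phase is 9.2 kcal/mol higher than counted from the separated molecules. One caution: in a basis of this size each partner borrows the other's basis functions once the two are close, which lowers the complex and the transition state by a few kcal/mol against the separated molecules (basis-set superposition).

What happens once a continuum surrounds the molecules? At B3LYP-D3(BJ)/def2-SVP, in electronic energy, the SMD (solvation model based on density) continuum model of acetonitrile in place of the gas phase raises the barrier, counted from the separated molecules, by 6.0 kcal/mol.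

Where does the step end? The calculation closes it with a reaction energy that comes to -69.6 kcal/mol in electronic energy between the separate, relaxed molecules of the two sides at B3LYP-D3(BJ)/def2-SVP in the gas phase.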